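`[H]/[N:2]=[C:8](\C)N.N=[C:5]=[N:6][NH:7]N`

Six atoms make up the ring in which the bonds change at the saddle point: C8, C5, N6, N7, H7 and N2. They come from two molecules, `[H]/[N:2]=[C:8](\C)N` and `N=[C:5]=[N:6][NH:7]N`, and the outcome is the single product `[H]/N=[C:5](\[N:6]=[N:7]\N)[C:8](C)(N)[NH2:2]`.

Read from the drawn structures, the step does three things as far as atoms joined and parted are concerned. C8-C5 forms and ties the carbon of the first molecule, which carries a methyl and an amino group, to the central carbon of the second. N7-H7 breaks. N2-H7 forms, so the hydrogen passes from one molecule to the other across the ring. The drawn bond orders shift around the same ring. C8-N2 drops to a single bond, C5-N6 drops to a single bond, and N6-N7 rises to a double bond. In the product C8 holds four single bonds, and N2 has become an amino nitrogen.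

The saddle point and the minima on both sides of it were optimised at B3LYP-D3(BJ)/def2-SVP in the gas phase. How high does the saddle point stand above the two molecules, and how much does that height move when the energies are taken anew at other levels on these structures? As for the convention, barriers are counted from the separated molecules; unless something else is named they are given in electronic energy, in the gas phase, at B3LYP-D3(BJ)/def2-SVP. For the geometry's own level the calculation gives a barrier in electronic energy above the separated molecules at B3LYP-D3(BJ)/def2-SVP in the gas phase that comes to 10.8 kcal/mol. Next in line by name is the level written with the same basis set, for which the calculation gives a barrier in electronic energy above the separated molecules at B3LYP/def2-SVP//B3LYP-D3(BJ)/def2-SVP in the gas phase that comes to 18.3 kcal/mol. Set against the starting value, going from B3LYP-D3(BJ)/def2-SVP to B3LYP/def2-SVP//B3LYP-D3(BJ)/def2-SVP, in electronic energy in the gas phase, raises the barrier, counted from the separated molecules, by 7.5 kcal/mol. The third level yields a barrier in electronic energy above the separated molecules at M06-2X/def2-TZVP//B3LYP-D3(BJ)/def2-SVP in the gas phase that comes to 23.1 kcal/mol. According to the calculation, going from B3LYP-D3(BJ)/def2-SVP to M06-2X/def2-TZVP//B3LYP-D3(BJ)/def2-SVP, in electronic energy in the gas phase, raises the barrier, counted from the separated molecules, by 12.3 kcal/mol.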